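`C/C(C1OCCO1)=[C:8]1/[CH2:6][C:4](=O)[O:7]1`

What happens to the bonds C6-C8 and C4-O7 in `C/C(C1OCCO1)=[C:8]1/[CH2:6][C:4](=O)[O:7]1>>CC(C1OCCO1)=[C:8]=[O:7].O=[C:4]=[CH2:6]`, and how do I handle the barrier of this step?

As drawn, from left to right, this step is a [2+2] cycloreversion of a 4-alkylidene beta-lactone to two ketenes.

Let us take the drawing slowly. The reactant `C/C(=[C:8]1/[CH2:6][C:4](=O)[O:7]1)C1OCCO1` is built on a four-membered ring of C8, C6, C4 and O7. C6 is a methylene carbon, bonded to C8 and to C4. C4 is the carbonyl carbon of the lactone: it bears an exocyclic oxygen and is bonded to the ring oxygen O7. O7 links C4 to C8. C8 carries an exocyclic double bond to a carbon that bears a methyl group and a five-membered ring with two oxygen atoms.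

Two bonds of the four-membered ring break: C6-C8 and C4-O7. The C6-C4 bond rises to a double bond, and the O7-C8 bond rises to a double bond. C4 in `[CH2:6]=[C:4]=O` and C8 in `CC(=[C:8]=[O:7])C1OCCO1` each now bear two double bonds. C6 is now a methylene end, and O7 is a terminal oxygen.

In this class one molecule passes through the saddle point; its barriers here are measured from the reactant at its lowest located minimum, at B3LYP-D3(BJ)/def2-SVP, on that level's own geometries and harmonic frequencies, the gas ideal at 1 atm, 298.15 K. From electronic to Gibbs free energy a barrier adds three changes: zero-point energy, thermal enthalpy, and entropy times minus the temperature. This step shows 47.2 kcal/mol as electronic barrier and 43.9 kcal/mol in free energy, hence a correction of -3.3 kcal/mol. One molecule keeps its translation and nearly all its rotation: the entropy term alone comes to -0.9 kcal/mol. Over 55 counted steps of the class: a median correction of -3.3 kcal/mol, -3.7 kcal/mol to -2.8 kcal/mol for four in five; this step's correction lies inside that range. With only the electronic barrier of a further step in hand: take off 3.3 kcal/mol, keep 0.5 kcal/mol as margin; at least four of five counted steps lay inside. Here: 47.2 kcal/mol less 3.3 kcal/mol leaves 43.9 kcal/mol, against 43.9 kcal/mol computed: 0.0 kcal/mol apart, inside the margin.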